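Read off the drawn structures, the reaction is `COC(=O)[N-:2][N+:9](C)=[CH2:5].CC[C:7]#[C:6]C>>CC[C:7]1=[C:6](C)[CH2:5][N:9](C)[N:2]1C(=O)OC`. The step drawn here, read from left to right, is a 1,3-dipolar cycloaddition of an azomethine imine to an alkyne. The azomethine imine offers a chain of three atoms, C5, N9 and N2. C5 is a methylene end, carrying two hydrogens and joined by a double bond to N9. N9 carries a methyl group and a formal positive charge, and its third neighbour is N2. N2 carries a formal negative charge and a methoxycarbonyl group, whose carbonyl carbon is bonded directly to it. The molecule as a whole is neutral. The alkyne is unsymmetrical: C6 and C7 are the two carbons of its triple bond, and neither carries a hydrogen. A methyl group sits on C6 and an ethyl group on C7. The alkyne has no formal charge. The two molecules become joined at both ends of the chain, and two bonds form. C5-C6 is a new bond between the methylene carbon and the methyl-bearing alkyne carbon. N2-C7 is a new bond between the nitrogen with the methoxycarbonyl group and the ethyl-bearing alkyne carbon. In the same step C5-N9 drops to a single bond, and C6-C7, triple in the alkyne, becomes a double bond. The bond between the two nitrogens stays single, and every atom of both molecules stays in the product. New in the product is a five-membered ring closed by C5-C6 and N2-C7, which holds the double bond C6-C7 and two neighbouring nitrogens; the formal charges are gone, and C5 keeps its two hydrogens. B3LYP-D3(BJ)/def2-SVP, gas phase, for energies, geometries and harmonic frequencies alike; in this class two molecules meet at the saddle point, and both barriers count from the separated molecules. Zero-point energy is what a molecule's vibrations keep at absolute zero; a barrier takes in its change from starting point to saddle point. The barrier goes from 3.6 kcal/mol in electronic energy to 4.8 kcal/mol with zero-point energy: by +1.2 kcal/mol. In the 54 reactions counted for this class the median correction is +1.0 kcal/mol, four in five from +0.7 kcal/mol to +1.2 kcal/mol. Among these reactions a correction of +1.0 kcal/mol brought the electronic barrier to the one with zero-point energy, within a margin of 0.3 kcal/mol, in at least four cases in five. For this reaction the sum is 4.6 kcal/mol, the computed barrier 4.8 kcal/mol: a gap of 0.2 kcal/mol, inside the margin.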